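Start at the reactant end of the path, with the drawing, which is what I reach for when I want to know where a silyl group can go. The step is `CCC[C:6](=[O:5])[N:2](C)[SiH3:3]>>CCC/[C:6]([O:5][SiH3:3])=[N:2]\C`. On the left, N2 carries three groups: a methyl group, the silyl group through Si3, and the carbonyl carbon C6. C6 holds a propyl chain and a double bond to O5, and Si3 carries three hydrogens besides N2.

Now read the right side against the left. N2, C6 and O5 make a chain in both drawings, and Si3 is bonded to one end of that chain on the left and to the other end on the right. Si3-N2 breaks and Si3-O5 forms. Two more bonds change in the drawing: N2-C6 rises to a double bond, and C6-O5 drops to a single bond. The methyl group stays on N2, and the propyl chain stays on C6. The step drawn here, read from left to right, is a 1,3-shift of a silyl group from nitrogen to oxygen. The path has a single stage.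

As someone who handles silyl groups, I want to know two things: where the hard point of this move lies and what the move costs. Following it takes a yardstick for energy and one for bonds. What follows is electronic energy at B3LYP-D3(BJ)/def2-SVP in the gas phase wherever nothing else is named, with each barrier counted from the minimum at the reactant end of the path. By bond order is meant the Wiberg bond order in the IAO basis.

The atom to watch is Si3, with its two partners N2 and O5. At 1% of the stretch of the path in which the bonds change the electronic energy at B3LYP-D3(BJ)/def2-SVP in the gas phase is 2.0 kcal/mol above the minimum at the reactant end of the path, with Si3-O5 at 2.46 Å (bond order 0.11), Si3-N2 at 1.81 Å (0.77).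

Where does the transition state lie? The transition state lies at 48% of the stretch of the path in which the bonds change.

How high is the climb to it? For this shift the calculation gives a barrier of 13.8 kcal/mol in electronic energy above the minimum at the reactant end of the path at B3LYP-D3(BJ)/def2-SVP in the gas phase. Beside that stands a barrier of 11.4 kcal/mol in electronic energy above the minimum at the reactant end of the path at ωB97M-V/def2-TZVP//B3LYP-D3(BJ)/def2-SVP in the gas phase.

How far have the two bonds at silicon come by that point? The two forming and breaking bonds have made 53% of their change in bond order at the transition state, on average: by that measure (under 40% early, over 60% late) it is central; where it lies on the way, in per cent of the stretch, is another measure.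

Turn back to Si3 and look at O5 and N2 once more. At 50% of the stretch of the path in which the bonds change the electronic energy at B3LYP-D3(BJ)/def2-SVP in the gas phase is 13.8 kcal/mol above the minimum at the reactant end of the path, with Si3-O5 at 1.91 Å (bond order 0.48), Si3-N2 at 2.03 Å (0.45). The point at 50% of that stretch is not the path's end: its energy stands 7.9 kcal/mol above the minimum at the product end of the path. The step as drawn comes with a 5.9 kcal/mol reaction energy in electronic energy between the minima at the two ends of the path at B3LYP-D3(BJ)/def2-SVP in the gas phase.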